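Look at the board with me and read the step as drawn: `c1cc([C:9]([CH:2]=[C:5]=[O:1])=[O:4])co1.C[C:3]#[CH:7]>>C[c:3]1[o:4][c:9](-c2ccoc2)[cH:2][c:5](=[O:1])[cH:7]1`. The forecaster thought that the central ketene carbon C5 would be strongly electrophilic. It thought that the carbonyl oxygen O4 would be only a weak nucleophile.

As drawn, from left to right, this step is a [4+2] cycloaddition of an alpha-oxoketene with an alkyne to a 4H-pyran-4-one. Partner A is `[O:1]=[C:5]=[CH:2][C:9](=[O:4])c1ccoc1`, which bears O1, C2, O4, C5 and C9, and partner B is `[CH:7]#[C:3]C`, which bears C3 and C7.

Now read the drawing for yourselves. Two bonds must form, O4-C3 and C5-C7. The ketene oxygen O1 stays on C5 as the carbonyl oxygen of the product, and the furan ring stays on C9. The product holds a new six-membered ring.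

What would you do next with only this drawing in front of you? The forecaster reasoned that the terminal carbon C7 would be the more nucleophilic end of partner B. It reasoned that the methyl group on C3 should help that carbon carry a positive charge. Which contact, then, should come first? The forecaster concluded that C7 should attack C5 first and that O4 should capture C3 only afterwards.

From that sequence you would expect two very different contacts at the transition state. The forecaster expected C5-C7 to be well formed at that point. It expected O4-C3 to stay long, with little beyond a weak interaction between the two atoms.

And the height of the barrier? The forecaster judged partner B to be unactivated and rather poor at this job. The forecaster argued that an alkyne should pay a heavy price in distortion. The forecaster reasoned that forming the product ring should push the other way. From these two pulls the forecaster guessed one figure for the barrier.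

Finally, the look of the transition state. The forecaster reasoned that C5-C7 would be substantially formed while O4-C3 would be barely started. The forecaster judged the geometry to be roughly midway along the bond-forming coordinate. The forecaster concluded that the transition state would be central.

Now open the calculation and go to the saddle point. Take the carbon-carbon contact to begin with. The optimised structure has C5-C7 measuring 1.99 Å at the transition state. The forecast of 2.05 Å for C5-C7 is 0.06 Å longer than the calculated value and counts as a hit. What about the oxygen end? In the same structure you find O4-C3 measuring 2.33 Å. The forecast of 2.75 Å for O4-C3 is 0.42 Å longer than the calculated value. The finished ring has O4-C3 measuring 1.36 Å at the product end of the path and C5-C7 measuring 1.47 Å.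

How far have the bonds come, then? Charges are IAO charges and bond orders are Wiberg bond orders in the IAO basis, at B3LYP-D3(BJ)/def2-SVP. Back at the saddle point, the two new bonds show a C5-C7 bond order of 0.39 at the transition state and an O4-C3 bond order of 0.12. Within the partners the same structure carries a C3-C7 bond order of 2.44, a C9-C2 bond order of 1.20 and an O4-C9 bond order of 1.59. Measured against the whole path, C5-C7 has made 36% of its change in bond order, and O4-C3 has made 11% of its change in bond order. The two forming bonds have made 24% of their change in bond order on average. The blind forecast that the transition state would be central does not hold: the transition state is early. Along the path the bonds change in one stage, and along the path C5-C7 changes before O4-C3.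

What about the orbitals of the two partners? The gap from the HOMO of partner A to the LUMO of partner B at B3LYP-D3(BJ)/def2-SVP, 8.1 eV, is larger than the gap from the HOMO of partner B to the LUMO of partner A at B3LYP-D3(BJ)/def2-SVP, 5.7 eV. And the charge? Partner B has given up 0.22 e of charge at the transition state, and partner A has taken up 0.22 e of charge at the transition state.

Now for the energies. Barriers are counted from the separated molecules; unless something else is named they are given in electronic energy, in the gas phase, at B3LYP-D3(BJ)/def2-TZVP//B3LYP-D3(BJ)/def2-SVP. What does each partner pay to reach its shape at the saddle point? The electronic distortion energy of partner A at B3LYP-D3(BJ)/def2-SVP in the gas phase, 18.8 kcal/mol, is larger than that of partner B, 9.0 kcal/mol. Set beside those costs, you have an electronic interaction energy of -15.6 kcal/mol between the two distorted partners at the transition state at B3LYP-D3(BJ)/def2-SVP in the gas phase. The step as a whole brings a reaction energy of -56.7 kcal/mol in electronic energy between the separate, relaxed molecules of the two sides at B3LYP-D3(BJ)/def2-TZVP//B3LYP-D3(BJ)/def2-SVP in the gas phase.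

What does a continuum medium do to the climb? Going from the gas phase to the SMD (solvation model based on density) continuum model of acetonitrile at B3LYP-D3(BJ)/def2-SVP, in electronic energy, raises the barrier, counted from the separated molecules, by 2.4 kcal/mol. Going from the gas phase to the SMD (solvation model based on density) continuum model of toluene at B3LYP-D3(BJ)/def2-SVP, in electronic energy, raises the barrier, counted from the separated molecules, by 1.1 kcal/mol.

How high is the barrier itself, then, as you pass from one method to the next? Keeping the structures of the saddle point and of the minima on both sides as B3LYP-D3(BJ)/def2-SVP gave them, the barrier in electronic energy above the separated molecules in the gas phase is 12.1 kcal/mol at B3LYP-D3(BJ)/def2-SVP, 10.4 kcal/mol at B3LYP-D3(BJ)/6-31G(d), 17.4 kcal/mol at ωB97X-D/def2-SVP, 20.7 kcal/mol at ωB97X-D/def2-TZVP and 15.8 kcal/mol at B3LYP-D3(BJ)/def2-TZVP. The blind forecast of 23.0 kcal/mol for the barrier in electronic energy above the separated molecules at B3LYP-D3(BJ)/def2-TZVP//B3LYP-D3(BJ)/def2-SVP in the gas phase lies 7.2 kcal/mol over the calculated value.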